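Look at what sits around the reacting atoms in `N#CC[C:8](CC#N)=[N+:1]([O-])[O-].CC(C)([N+](=O)[O-])[CH:5]=[O:6]>>CC(C)([N+](=O)[O-])[C@H:5]([C:8](CC#N)(CC#N)[N+:1](=O)[O-])[O-:6]`. On the left, C8 carries two methylene arms, each ending in a cyano group, and it is double-bonded to N1, which bears two oxygens. C5 is an aldehyde carbon with O6 on it, and its neighbour is a carbon bearing two methyl groups and a nitro group. On the right, C5 and C8 are joined, and O6 carries a formal negative charge. The step drawn here, read from left to right, is an addition of a nitronate to an aldehyde, the carbon-carbon step of the Henry reaction. Partner A is `N#CC[C:8](CC#N)=[N+:1]([O-])[O-]`, which bears N1 and C8, and partner B is `CC(C)([CH:5]=[O:6])[N+](=O)[O-]`, which bears C5 and O6.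

One new bond forms, C8-C5. In the same step, C8-N1 drops to a single bond, C5-O6 drops to a single bond and one of the bonds from N1 to oxygen rises to a double bond. That leaves plain questions for a synthetic chemist: how far has the new bond come at the saddle point, which partner gives up electrons, what does it cost to bend each partner into shape, and how high is the climb?

For the bonds, the charges are IAO charges and the bond orders are of Wiberg's kind, in the IAO basis. The optimised structure has C8-C5 measuring 1.95 Å at the transition state, set beside C8-C5 measuring 1.68 Å at the product end of the path. Three of the bonds at that point come out with a bond order of 0.55 for C8-C5 at the transition state, a bond order of 1.03 for C8-N1 and a bond order of 1.43 for C5-O6. C8-C5 has made 68% of its change in bond order, and the saddle point is late.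

Which way does charge run? Here partner A has given up 0.49 e of charge at the transition state, and partner B has taken up 0.49 e of charge at the transition state.

Now for the energies. What follows is electronic energy at B3LYP-D3(BJ)/ma-def2-SVP (with p functions on hydrogen) in a conductor-like polarizable continuum model of dimethyl sulfoxide, with each barrier counted from the separated molecules, wherever nothing else is named; the geometries were optimised in that medium too. The orbitals of the separate partners speak to the direction of charge: the gap from the HOMO of partner A to the LUMO of partner B, 3.0 eV, is smaller than the gap from the HOMO of partner B to the LUMO of partner A, 7.4 eV. Bending comes at a price: the electronic distortion energy of partner B at B3LYP-D3(BJ)/ma-def2-SVP (with p functions on hydrogen) in a conductor-like polarizable continuum model of dimethyl sulfoxide, 20.1 kcal/mol, is larger than that of partner A, 10.2 kcal/mol. Against that bill stands an electronic interaction energy of -28.2 kcal/mol between the two distorted partners at the transition state at B3LYP-D3(BJ)/ma-def2-SVP (with p functions on hydrogen) in a conductor-like polarizable continuum model of dimethyl sulfoxide. The calculation then gives a barrier of 2.2 kcal/mol at B3LYP-D3(BJ)/ma-def2-SVP (with p functions on hydrogen) in a conductor-like polarizable continuum model of dimethyl sulfoxide, in electronic energy, above the separated molecules. The step ends with a -0.9 kcal/mol reaction energy at B3LYP-D3(BJ)/ma-def2-SVP (with p functions on hydrogen) in a conductor-like polarizable continuum model of dimethyl sulfoxide, in electronic energy, between the separate, relaxed molecules of the two sides.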